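`CC(C)[C:1]1=[CH:8][CH2:3][N:9]=[N:6][C@H:2]1C`

Both reactions start from the same six-membered ring of C1, C8, C3, N9, N6 and C2, with a double bond between C1 and C8, a double bond between N9 and N6, and a methyl group on C2. In both, C3-N9 and C2-N6 break, dinitrogen leaves, and an open-chain diene remains. In that diene, C3-C8 and C1-C2 have risen to double bonds, and C8-C1 has dropped to a single bond; in the dinitrogen, N9-N6 has risen to a triple bond. The isopropyl member runs as `CC(C)[C:1]1=[CH:8][CH2:3][N:9]=[N:6][C@H:2]1C>>CC(C)/[C:1]([CH:8]=[CH2:3])=[CH:2]/C.[N:9]#[N:6]`, and the isopropoxy member runs as `CC(C)O[C:1]1=[CH:8][CH2:3][N:9]=[N:6][C@@H:2]1C>>CC(C)O/[C:1]([CH:8]=[CH2:3])=[CH:2]/C.[N:9]#[N:6]`.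

Only the group on C1 differs: `CC(C)[C:1]1=[CH:8][CH2:3][N:9]=[N:6][C@H:2]1C` carries an isopropyl group there, whereas `CC(C)O[C:1]1=[CH:8][CH2:3][N:9]=[N:6][C@@H:2]1C` carries an isopropoxy group, joined to the ring through its oxygen atom. The change therefore sits on an atom whose own bonds change order. C1 is bonded directly to C2, one end of a breaking bond, and C3, the end of the other breaking bond, is two bonds away from C1, through C8. What does the exchange of carbon for oxygen at this position do to the barrier? Do the two breaking bonds respond alike? Does the energy of the whole step shift?

The level is ωB97M-V/def2-TZVP//B3LYP-D3(BJ)/def2-SVP in the gas phase and the energies are given in electronic energy, unless something else is named; a barrier is counted from the reactant at its lowest located minimum. From the isopropyl member to the isopropoxy member the barrier in electronic energy above the reactant at its lowest located minimum at ωB97M-V/def2-TZVP//B3LYP-D3(BJ)/def2-SVP in the gas phase goes up by 1.9 kcal/mol, from 17.1 kcal/mol to 19.0 kcal/mol.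

The transition states come next. Bond orders are Wiberg bond orders in the IAO basis, at B3LYP-D3(BJ)/def2-SVP. C2-N6 is attached to the direct neighbour of C1, and the question for this bond is its length in each member. C2-N6 at the transition state of the isopropyl member, 1.85 Å, is shorter than that bond at the transition state of the isopropoxy member, 1.89 Å. The same question then goes to C3-N9, on the far side of C8. C3-N9 at the transition state of the isopropoxy member, 1.85 Å, is shorter than that bond at the transition state of the isopropyl member, 1.89 Å. Which bond has come further within each member? At the transition state of the isopropyl member, C3-N9 and C2-N6 are about equally far along, and at the transition state of the isopropoxy member, C2-N6 and C3-N9 are about equally far along. How evenly do the two bonds change, and how far has each member travelled? The two members are about the same in the mean share of their change in bond order that the two breaking bonds have made and the synchronicity, all at the transition state. As for the position of the saddle point on the path, the transition state is central in both members.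

Where does the step end? The reaction energy in electronic energy between the separate, relaxed molecules of the two sides at ωB97M-V/def2-TZVP//B3LYP-D3(BJ)/def2-SVP in the gas phase for the isopropyl member, -33.8 kcal/mol, and that for the isopropoxy member, -34.0 kcal/mol, are about the same.

Beside the first pair of barriers stands a second pair: the barrier in electronic energy above the reactant at its lowest located minimum at B3LYP-D3(BJ)/def2-SVP in the gas phase for the isopropyl member, 13.1 kcal/mol, is lower than that for the isopropoxy member, 14.8 kcal/mol.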